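Where on its path does the saddle point of the step `COC(=O)[C@@:7]12[CH:3]=[CH:4][C@@H:9]([C:11](=O)[O:8]1)[CH:6]=[C:1]2C>>COC(=O)[c:7]1[cH:3][cH:4][cH:9][cH:6][c:1]1C.O=[C:11]=[O:8]` lie, and where does that place the step among the others of its class?

C9-C11 and C7-O8 have to be broken, and no new bond has to be made.

The step drawn here, read from left to right, is a retro-Diels-Alder loss of carbon dioxide from the bicyclic adduct of a 2-pyrone and an alkyne.

The reactant is a bicyclic lactone. Its carbocycle has six carbons, which run C7, C3, C4, C9, C6, C1 round the ring. C7 and C9 are the two bridgeheads, and a second link joins them: a bridge of two atoms, O8 and C11, in which C11 also bears a carbonyl oxygen. That bridge is tied to the carbocycle by the two bonds that break, C7-O8 at one bridgehead and C9-C11 at the other. The bridge leaves as one piece of three atoms, the carbon dioxide of the product side, with C11 in the middle between O8 and the carbonyl oxygen. In that molecule O8-C11 rises to a double bond.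

The two bridgeheads are unlike in what they bear. C7 carries the methyl ester group and has no hydrogen; its other neighbours are O8, C3 and C1. C1, next to it, carries a methyl group and is joined by a double bond to C6. On the other side of C7, C3 bears one hydrogen and is joined by a double bond to C4. C9 bears one hydrogen, and so do its two ring neighbours, C4 and C6.

In the reactant C4-C3 and C6-C1 are drawn double, while C9-C4, C9-C6, C3-C7 and C7-C1 are drawn single. In the product these bonds make up one benzene ring. That ring belongs to the benzoate ester of the product side: the methyl ester group stands on C7 and the methyl group on C1, two neighbouring ring carbons, and C3, C4, C9 and C6 each bear one hydrogen. Neither group changes its connections from one side of the drawing to the other.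

A bond's progress is the share made of its change in Wiberg bond order from end to end of the path; the energies, electronic, in the gas phase, at B3LYP-D3(BJ)/def2-SVP, count from the minimum at the reactant end of the path.

The step has a barrier of 13.8 kcal/mol and a reaction energy of -58.2 kcal/mol.

The saddle point in numbers: C9-C11 1.71 Å (bond order 0.69) and C7-O8 1.92 Å (bond order 0.46).

The 372 steps of its class, computed alike, have a median of 39% for how far the two breaking bonds have come at the saddle point, and eight of ten lie between 36% and 41%; here it is 36% on the mean: this step lies at the lower edge of that span, within a point of its end.

Of these steps the half with a reaction energy of -53.4 kcal/mol or under has its saddle points at a median of 39%, the other half at 39%: within a point of each other: in this class the two halves do not part; this step is of the more downhill half.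

Over 167 classes computed alike the classes' saddle points lie at a median of 26% in the most downhill third of the classes, by their median reaction energies (-107.9 kcal/mol to -35.0 kcal/mol), of 39% in the middle third and of 51% in the third at the uphill end (-7.8 kcal/mol to +38.4 kcal/mol); this step's class, at -53.4 kcal/mol, stands in the first third; for related steps textbooks know this direction, the more downhill the earlier the saddle point, as the Hammond postulate.

Of every 100 steps of this step's class 0 have the bond in C9-C11's place further along at the saddle point, 83 the one in C7-O8's place, and in 17 the two are level or no call can be made; in this step C7-O8 is the further along.

On a next step of this step's class allow for 3 points to either side of the class's median: eight of ten or more of its steps lie within that. With the geometries unchanged, a better level, ωB97M-V/def2-TZVP, gives this step a barrier of 19.4 kcal/mol and a reaction energy of -50.9 kcal/mol. At ωB97M-V/def2-TZVP the median reaction energy for this step's class would be about -48 kcal/mol in place of -53.4 kcal/mol.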